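A: The forecaster had the two drawn structures, the list of bonds that change, and the question. It had no energy, no length and no bond order from any calculation.

B: What do the structures themselves say?

A: The reactant is `c1ccnnc1`, a six-membered ring with two adjacent nitrogen atoms. With labels the step reads `n1[n:9][cH:6][cH:3][cH:5][cH:7]1>>N1=[CH:7][CH2:5][C+:3]=[CH:6][N-:9]1`. H3 sits on C3 at the start. In the product `[C+:3]1=[CH:6][N-:9]N=[CH:7][CH2:5]1` it sits on the neighbouring C5. C3-H3 breaks and C5-H3 forms. The ring stays closed throughout.

B: And the charges as drawn?

A: The product carries a formal positive charge on C3 and a formal negative charge on N9. C5 ends with two hydrogen atoms, and C3 ends with none.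

B: The reacting atoms?

A: H3, C3 and C5 form a ring of three atoms at the transition state.

B: How did the forecaster get from there to a barrier?

A: The forecaster reasoned that the shift would destroy the cyclic stabilisation of the reactant ring. It expected the product to lie very high above the reactant, and it expected the barrier to exceed that. The forecaster argued that a hydrogen bridging two neighbouring carbon atoms would be costly in its own right. It thought that N9 could help the emptying site at C3 through C6, but it expected that help to fall short of the loss.

B: And the look of the transition state?

A: The forecaster reasoned that so costly a step should have a late, product-like saddle point. It expected H3 to stand closer to C5 than to C3, and it expected both distances to be stretched beyond normal bonds.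

B: Then the geometry from the calculation.

A: The path has a single stage. The starting geometry has C3-H3 at 1.09 Å at the reactant end of the path. The saddle point shows lengths of 1.24 Å for C5-H3 and 1.48 Å for C3-H3 at the transition state. The far side of the path has C5-H3 at 1.10 Å at the product end of the path.

B: How far have the two bonds changed there?

A: A convention is needed here: by bond order is meant the Wiberg bond order in the IAO basis, by charge the IAO charge, at B3LYP-D3(BJ)/def2-SVP. The calculation gives C5-H3 with a bond order of 0.59 at the transition state and C3-H3 with a bond order of 0.31. Counted as progress, on average the two forming and breaking bonds stand at 67% of their change in bond order.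

B: Does the hydrogen carry charge as it crosses?

A: The calculation gives 0.15 e on H3 at the reactant end of the path and then 0.24 e on H3 at the transition state.

B: Now the energies. By which convention?

A: For all of them, the level is ωB97M-V/def2-TZVP//B3LYP-D3(BJ)/def2-SVP in the gas phase and the energies are given in electronic energy, unless something else is named; a barrier is counted from the minimum at the reactant end of the path. The calculation gives a reaction energy of 87.7 kcal/mol in electronic energy between the minima at the two ends of the path at ωB97M-V/def2-TZVP//B3LYP-D3(BJ)/def2-SVP in the gas phase.

B: And the height of the saddle point?

A: The calculation gives a barrier of 98.8 kcal/mol in electronic energy above the minimum at the reactant end of the path at ωB97M-V/def2-TZVP//B3LYP-D3(BJ)/def2-SVP in the gas phase.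

B: Do the other functionals say something else?

A: As the calculation has it, on this one geometry the barrier in electronic energy above the minimum at the reactant end of the path in the gas phase comes to 98.0 kcal/mol at B3LYP-D3(BJ)/def2-SVP, 99.8 kcal/mol at M06-2X/def2-TZVP and 98.8 kcal/mol at ωB97M-V/def2-TZVP.

B: Then guess by guess. The position of the saddle point?

A: On that point, the blind forecast that the transition state would be late holds: the saddle point is late.

B: The bond to C5?

A: For this distance, the blind forecast of 1.30 Å for C5-H3 at the transition state came out 0.06 Å too long, which counts as a hit.

B: The bond to C3?

A: There, the forecast of 1.35 Å for C3-H3 came out 0.13 Å too short, which counts as a hit.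

B: And the barrier?

A: On the height, the blind forecast of 90.0 kcal/mol for the barrier in electronic energy above the minimum at the reactant end of the path at ωB97M-V/def2-TZVP//B3LYP-D3(BJ)/def2-SVP in the gas phase came out 8.8 kcal/mol too low.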